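What can be read off the drawings before any energy is asked for? The azide `N#CC[N:3]=[N+:5]=[N-:7]` carries a cyanomethyl group on N3, while N7 is the free end of the chain of three nitrogens. The alkene `C/[CH:1]=[CH:8]/C#N` has a methyl group on C1 and a cyano group on C8, placed trans across the double bond. In the product `C[C@H:1]1[N:7]=[N:5][N:3](CC#N)[C@@H:8]1C#N` these atoms sit in one five-membered ring. N3-C8 forms and N7-C1 forms, C8-C1 and N3-N5 each drop to a single bond, and the methyl and cyano groups end up on neighbouring ring carbons.

What would one say about the height of the climb from this alone? The forecaster reasoned that the cyano group on the alkene should speed the addition. It thought that the methyl group would hold it back somewhat. The forecaster judged the cyanomethyl group to make the azide a poorer donor, which should add something to the barrier. It also reasoned that azides would be sluggish partners in additions of this kind. As for the energy released, the forecaster argued that trading two pi bonds for two sigma bonds should pay, but it thought that the ring and the loss of the azide's own stabilisation would take some of that back.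

A barrier is a number only once its terms are fixed: what follows is electronic energy at ωB97M-V/def2-TZVP on geometries from B3LYP-D3(BJ)/def2-SVP in the gas phase wherever nothing else is named, with each barrier counted from the separated molecules. On those terms the saddle point stands at a 20.3 kcal/mol barrier in electronic energy above the separated molecules at ωB97M-V/def2-TZVP//B3LYP-D3(BJ)/def2-SVP in the gas phase. The blind forecast of 19.0 kcal/mol for the barrier in electronic energy above the separated molecules at ωB97M-V/def2-TZVP//B3LYP-D3(BJ)/def2-SVP in the gas phase was 1.3 kcal/mol too low, which counts as a hit. The other side of the step comes out as a reaction energy of -28.5 kcal/mol in electronic energy between the separate, relaxed molecules of the two sides at ωB97M-V/def2-TZVP//B3LYP-D3(BJ)/def2-SVP in the gas phase. About that energy, the blind forecast of -22.0 kcal/mol for the reaction energy in electronic energy between the separate, relaxed molecules of the two sides at ωB97M-V/def2-TZVP//B3LYP-D3(BJ)/def2-SVP in the gas phase was 6.5 kcal/mol too high.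

From where else can the same saddle point be counted? The two partners form a complex on their way in, and from there the calculation has a 25.2 kcal/mol barrier in electronic energy above the complex of the two partners at ωB97M-V/def2-TZVP//B3LYP-D3(BJ)/def2-SVP in the gas phase. At the level of the geometries themselves, counted from the complex of the two partners the barrier in electronic energy at B3LYP-D3(BJ)/def2-SVP in the gas phase is 8.0 kcal/mol higher than counted from the separated molecules. Keep basis-set superposition in mind: with a double-zeta basis, partners that sit close use each other's basis functions, so the complex and the saddle point both come out a few kcal/mol too low relative to the separated molecules.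

What does the choice of level do when the geometries stay fixed? Side by side, with the saddle point and the minima on both sides kept as optimised at B3LYP-D3(BJ)/def2-SVP, the barrier in electronic energy above the separated molecules in the gas phase comes to 14.1 kcal/mol at B3LYP-D3(BJ)/def2-SVP, 18.3 kcal/mol at B3LYP-D3(BJ)/def2-TZVP, 17.1 kcal/mol at PBE0-D3(BJ)/def2-TZVP, 19.7 kcal/mol at ωB97X-D/6-311+G(d,p) and 20.3 kcal/mol at ωB97M-V/def2-TZVP. Taking one of these against the geometry's own level, set against B3LYP-D3(BJ)/def2-SVP, ωB97X-D/6-311+G(d,p)//B3LYP-D3(BJ)/def2-SVP raises the barrier, counted from the separated molecules, by 5.6 kcal/mol, both in electronic energy in the gas phase.

And a surrounding medium? For the acetonitrile models, going from the gas phase to a conductor-like polarizable continuum model of acetonitrile at B3LYP-D3(BJ)/def2-SVP, in electronic energy, raises the barrier, counted from the separated molecules, by 2.9 kcal/mol, and going from the gas phase to the SMD (solvation model based on density) continuum model of acetonitrile at B3LYP-D3(BJ)/def2-SVP, in electronic energy, raises the barrier, counted from the separated molecules, by 1.7 kcal/mol. For toluene, going from the gas phase to a conductor-like polarizable continuum model of toluene at B3LYP-D3(BJ)/def2-SVP, in electronic energy, raises the barrier, counted from the separated molecules, by 1.6 kcal/mol, and going from the gas phase to the SMD (solvation model based on density) continuum model of toluene at B3LYP-D3(BJ)/def2-SVP, in electronic energy, moves the barrier, counted from the separated molecules, by 0.6 kcal/mol, which counts as about the same.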